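Before any calculation, the forecaster could see the structures, the bonds that change, the level, the medium and what was asked. It could see no number of the calculation. The step as drawn is `Cc1cc(C=O)c[n:6][c:8]1[N:5]=[N+:1]=[N-:4]>>Cc1cc(C=O)c[n:6]2[c:8]1[n:5][n:1][n:4]2`. The step drawn here, read from left to right, is an azide-tetrazole ring closure.

On the left stands a six-membered aromatic ring with one ring nitrogen, N6, and its neighbour C8 carries the azide chain. N5 is bound to C8, N1 to N5 and N4 to N1, with a formal positive charge on N1 and a formal negative charge on N4. A methyl group stands on the other ring carbon next to C8. A formyl group stands on the ring carbon para to C8 and meta to N6. On the right, the formal charges are gone and a new five-membered ring is fused to the six-membered ring. The bond drawn as new is N6-N4.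

The forecaster pictured the lone pair of N6 adding to the azide end at N4. It reasoned that the formyl group would drain density from N6 and weaken that lone pair. The barrier should therefore climb relative to a bare azidopyridine. The methyl group was thought to be a mild donor placed away from the reacting site. The forecaster concluded that this group would hardly compensate. The expected barrier would thus lie somewhat above that of the unsubstituted parent. For the saddle geometry, the forecaster drew on closures of this type to estimate the new nitrogen-nitrogen contact. It then compared that contact with the final bond length. The forecaster inferred that the transition state would lie centrally between the two minima.

The energies come now, and unless the sentence names something else, read every energy as electronic energy at ωB97M-V/def2-TZVP on geometries from B3LYP-D3(BJ)/def2-SVP in the gas phase and every barrier as measured from the minimum at the reactant end of the path. The calculation gives a barrier that comes to 19.8 kcal/mol above the minimum at the reactant end of the path, in electronic energy at ωB97M-V/def2-TZVP//B3LYP-D3(BJ)/def2-SVP in the gas phase. The blind forecast of 25.0 kcal/mol for the barrier in electronic energy above the minimum at the reactant end of the path at ωB97M-V/def2-TZVP//B3LYP-D3(BJ)/def2-SVP in the gas phase turned out 5.2 kcal/mol too high. The closure as a whole comes with a reaction energy that comes to -4.3 kcal/mol between the minima at the two ends of the path, in electronic energy at ωB97M-V/def2-TZVP//B3LYP-D3(BJ)/def2-SVP in the gas phase.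

What does the saddle point look like? It has a single imaginary frequency of 254i cm-1. The optimised structure has N6-N4 measuring 1.99 Å at the transition state. The forecast of 1.95 Å for N6-N4 turned out 0.04 Å too short, which counts as a hit. The closed ring ends with N6-N4 measuring 1.36 Å at the product end of the path.

For the electronic description of the path, the charges are IAO charges and the bond orders are of Wiberg's kind, in the IAO basis, at B3LYP-D3(BJ)/def2-SVP. On the ring nitrogen, the calculation sets -0.31 e on N6 at the reactant end of the path beside -0.18 e on N6 at the transition state. At the azide end, the corresponding charges are -0.11 e on N4 at the reactant end of the path and -0.05 e on N4 at the transition state. The saddle structure has N6-N4 with a bond order of 0.44, C8-N5 with a bond order of 1.21 and N1-N4 with a bond order of 2.12. Along the path the bonds change in one stage. N6-N4 has made 36% of its change in bond order at the transition state. As for where the saddle sits on the path, the blind forecast that the transition state would be central does not hold: the transition state is early.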